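Cyclopropyl member: `C[C:8](C)=[S+:9][O-:3].C1CC1[C:5]#[CH:6]>>C[C:8]1(C)[S:9][O:3][C:5](C2CC2)=[CH:6]1`

Methyl member: `C[C:8](C)=[S+:9][O-:3].C[C:5]#[CH:6]>>C[C:8]1(C)[S:9][O:3][C:5](C)=[CH:6]1`

Taken from left to right as drawn, each of the two reactions is a 1,3-dipolar cycloaddition of a sulfine (a thiocarbonyl oxide) to an alkyne.

The cyclopropyl member has a cyclopropyl ring on C5 where the methyl member has a methyl group; that is the one change between them. The left-hand side of both members holds two separate molecules. One is the sulfine: C8 carries two methyl groups and is doubly bonded to S9, S9 carries the positive formal charge and is bonded to O3, and O3 carries the negative one. The other is a terminal alkyne, with C5 triply bonded to C6 and a hydrogen on C6. The right-hand side is one neutral molecule, a five-membered ring that runs C8, S9, O3, C5, C6 and back to C8. New on that side are C8-C6 and O3-C5, the two bonds that form. No drawn connection between labelled atoms is gone outright: C8-S9 drops to a single bond and C6-C5 drops to a double bond. The changed group sits directly on C5, one of the atoms whose bonds change. On the left-hand side C5 is an alkyne carbon; on the right-hand side it is the ring carbon bonded to O3 and doubly bonded to C6.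

Which member has the lower, that is the more negative, reaction energy is said only for differences above 1.0 kcal/mol; the structures of reactants and products were optimised once, at B3LYP-D3(BJ)/def2-SVP, and their harmonic frequencies come from that level too; only the kind of energy changes; level and medium stay B3LYP-D3(BJ)/def2-SVP and the gas phase; right-hand side less left-hand side, taken between the separate, relaxed molecules of the two sides: that is either member's reaction energy; in the free energies the temperature is 298.15 K and each molecule is an ideal gas at 1 atm; both reactions join two molecules into one; the entropy lost with the free motion of two molecules enters only the free energy, with a plus sign.

In electronic energy, -59.3 kcal/mol is computed as the reaction energy of the cyclopropyl member, -59.7 kcal/mol as that of the methyl member; neither is named as the lower, since 0.4 kcal/mol is too close to call.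

For the reaction energy in free energy the calculation returns -42.0 kcal/mol for the cyclopropyl member and -43.2 kcal/mol for the methyl member, so that the methyl member lies 1.2 kcal/mol lower.

On paper, the methyl member's reaction forwards and the cyclopropyl member's backwards add up to an exchange, whose energy is the methyl member's reaction energy less the cyclopropyl member's.

The shifts from electronic energy to free energy are +17.3 kcal/mol (the cyclopropyl member) and +16.5 kcal/mol (the methyl member); that takes the difference from -0.4 kcal/mol to -1.2 kcal/mol: a change of 0.8 kcal/mol.

For 566 counted pairs from 461 reactions of the class, the median shift of a reaction energy is 17.2 kcal/mol in size, the median change of a difference 0.6 kcal/mol; eight in ten differences change by 1.0 kcal/mol or less; 435 pairs can be ranked in electronic energy, and in free energy the ranking is unchanged in 403, reversed in none and lost, as too close, in 32; the pairs counted for the class include this pair.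

Looking ahead to the next pair of this class, no correction is applied: the difference in electronic energy is taken over in free energy, and eight times out of ten that misses by 1.0 kcal/mol or less; the ranking is kept in 403 of 435 ranked pairs; one reaction energy alone shifts by 17.2 kcal/mol in the median, at least double the 0.6 kcal/mol of a difference; what is measured is the change of the kind of energy, not the error of the harmonic treatment.

In this pair the difference changes by 0.8 kcal/mol, within the rule's 1.0 kcal/mol; no ranking can be given in electronic energy; in free energy the methyl member is the lower.

How often such an estimate holds was counted on some computed cases of the class; for further cases it may hold less often.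

Oxidised sulfur needs a larger basis than def2-SVP. The electronic reaction energies are better taken from ωB97M-V/def2-TZVP, which on the same geometries gives -48.8 kcal/mol for the cyclopropyl member and -48.9 kcal/mol for the methyl member.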